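Question: how high is the barrier for opening the five-membered ring of `C[C:3]1=[N:4][C:2](O)=[CH:9][CH2:5]1` to `C=CC(O)=[N+]=[C-]C`, how long is the breaking bond at the saddle point, and where on the path does that saddle point lie?

On seeing the structures, the forecaster reasoned that the electrons of the one cleaved sigma bond would have to be spread through the pi system of the ring. The forecaster pictured the opening as the reverse of a ring closure that should run with ease. It reasoned that a neutral ring would be traded for an open chain with separated formal charges, and it concluded that the product should lie high above the reactant. The forecaster thought that the methyl group on C3 would do little for the developing negative charge. It reasoned that the hydroxy group on C2 would help the product somewhat, but it held that the same group would help the reactant too. The forecaster concluded that the transition state should be late and that C5-C3 should already be long there. The barrier was expected to be set by this costly trade.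

The drawn structures tell the following. In the labelled reaction `C[C:3]1=[N:4][C:2](O)=[CH:9][CH2:5]1>>C[C-:3]=[N+:4]=[C:2](O)[CH:9]=[CH2:5]` the ring holds five atoms, C3, N4, C2, C9 and C5. C5-C3 breaks, and nothing new forms. C5-C9 rises to a double bond, C2-C9 drops to a single bond, and C2-N4 rises to a double bond. In the product C3 carries a formal negative charge and N4 a formal positive one.

Now the geometry. The calculation gives C5-C3 measuring 1.52 Å at the reactant end of the path and then C5-C3 measuring 2.50 Å at the transition state. To follow the electrons a convention is needed: by bond order is meant the Wiberg bond order in the IAO basis, by charge the IAO charge, at B3LYP-D3(BJ)/def2-SVP. The saddle point shows a C5-C3 bond order of 0.29 at the transition state, and C5-C3 has made 77% of its change in bond order. The neighbouring bonds of the ring stand at a C5-C9 bond order of 1.61, a C2-C9 bond order of 1.26 and a C2-N4 bond order of 1.39. As for the course of the path, along the path the bonds change in one stage. For the charge the calculation gives 0.19 e on C3 at the reactant end of the path and 0.01 e on C3 at the transition state.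

The energies come next, and here energies are given in electronic energy at M06-2X/def2-TZVP//B3LYP-D3(BJ)/def2-SVP in the gas phase, unless something else is named, and a barrier is counted from the minimum at the reactant end of the path. The calculation finds a 63.3 kcal/mol barrier in electronic energy above the minimum at the reactant end of the path at M06-2X/def2-TZVP//B3LYP-D3(BJ)/def2-SVP in the gas phase. Between the two ends it finds a reaction energy of 54.3 kcal/mol in electronic energy between the minima at the two ends of the path at M06-2X/def2-TZVP//B3LYP-D3(BJ)/def2-SVP in the gas phase.

The verdicts go item by item. On the climb, the blind forecast of 45.0 kcal/mol for the barrier in electronic energy above the minimum at the reactant end of the path at M06-2X/def2-TZVP//B3LYP-D3(BJ)/def2-SVP in the gas phase came out 18.3 kcal/mol too low. On the breaking bond, the blind forecast of 2.25 Å for C5-C3 at the transition state came out 0.25 Å too short. On the place of the saddle point along the path, the blind forecast that the transition state would be late holds: this is a late transition state.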